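What changes in this step, atom by atom, and what can I carry over to a further step of the same class?

Read the groups at the reacting atoms off the drawing: `CCC(=O)[N-:1][N+:9](C)=[CH2:4].CO[C:7]#[CH:2]>>CCC(=O)[N:1]1[N:9](C)[CH2:4][C:7](OC)=[CH:2]1`. The step drawn here, read from left to right, is a 1,3-dipolar cycloaddition of an azomethine imine to an alkyne.

In the dipole, N1 bears the formal negative charge and a propanoyl group, bonded through its carbonyl carbon. Its neighbour N9 bears the formal positive charge and a methyl group, and a double bond joins N9 to C4, a methylene end. The alkyne is a small molecule of two reacting carbons: C7 bears a methoxy group through its oxygen, C2 bears one hydrogen, and a triple bond joins them.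

The one product, `CCC(=O)[N:1]1[CH:2]=[C:7](OC)[CH2:4][N:9]1C`, is a neutral molecule with a five-membered ring that holds two neighbouring nitrogen atoms. Two bonds are new: C4-C7 forms between the methylene end and the methoxy carbon, and N1-C2 forms between the acylated nitrogen and the carbon with the hydrogen. C4-N9 drops to a single bond, and C7-C2 stands as a double bond on the product side. No pair of bonded atoms comes apart.

The energies are electronic, in the gas phase; both levels are run on one set of geometries, from B3LYP-D3(BJ)/def2-SVP; by reaction energy is meant the difference between the separate, relaxed molecules of the two sides. For this step the calculation gives a reaction energy of -67.9 kcal/mol at M06-2X/def2-TZVP and of -71.2 kcal/mol at ωB97M-V/def2-TZVP; the shift is -3.3 kcal/mol. For this class (448 counted steps), the shift has its median at -3.5 kcal/mol; -4.1 kcal/mol to -2.6 kcal/mol holds eight of ten; this step, one of those counted, lies inside that span. With a further step of this class in hand, take 3.5 kcal/mol off the value at M06-2X/def2-TZVP, and the result estimates that step's reaction energy at ωB97M-V/def2-TZVP, allowing 0.9 kcal/mol, as far as that span reaches from the median; it is the shift's spread that the margin measures: how near either level comes to the true value is another matter. For this step the rule yields -67.9 kcal/mol less 3.5 kcal/mol, that is -71.4 kcal/mol, where ωB97M-V/def2-TZVP gives -71.2 kcal/mol; the two values lie 0.2 kcal/mol apart, inside the margin; without the median shift the two values lie 3.3 kcal/mol apart.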